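On seeing `CO[C@@]1(C)C[C@@H:2]2[N:8]=[N:3][C@@:5]1(C)[N:1]=[N:9]2>>CO[C@@]1(C)C[CH:2]=[N:8][N:3]=[C:5]1C.[N:9]#[N:1]`, the forecaster thought of a nitrogen molecule leaving the bicycle.

What do the structures demand? Two nitrogen bridges join C5 and C2: N1 and N9 on one side, N3 and N8 on the other. A two-carbon bridge closes the third side, and it holds the carbon with the methoxy and methyl groups next to C5 and a methylene carbon next to C2. C5 carries a methyl group and C2 carries one hydrogen. The bonds C5-N1 and N9-C2 break, and N1 and N9 depart as dinitrogen. C5-N3 and C2-N8 rise to double bonds, N1-N9 rises to a triple bond, and N8-N3 drops to a single bond. As drawn, from left to right, this step is a retro-Diels-Alder loss of dinitrogen from the bicyclic adduct of an azine and an alkene.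

What should such a step cost, and what should its transition state look like? The forecaster judged the driving force to be large. It reasoned that the nitrogen molecule and the conjugated carbon-nitrogen double bonds of the new ring would pay for the step. With so downhill a step, the transition state should come early. The forecaster expected the conjugation developing in the ring to lower the barrier somewhat.

Which breaking bond should stretch further? The forecaster reasoned that C5 could hold partial radical or cationic character better than the secondary C2. It expected C5-N1 to be the more advanced bond and N9-C2 to trail a little. It pictured both bonds as stretched within an early structure.

How high is the climb? Barriers are counted from the minimum at the reactant end of the path; unless something else is named they are given in enthalpy, in the gas phase, at PBE0-D3(BJ)/def2-TZVP//B3LYP-D3(BJ)/def2-SVP. The calculation arrives at a 9.7 kcal/mol barrier in enthalpy above the minimum at the reactant end of the path at PBE0-D3(BJ)/def2-TZVP//B3LYP-D3(BJ)/def2-SVP in the gas phase. The blind forecast of 27.0 kcal/mol for the barrier in enthalpy above the minimum at the reactant end of the path at PBE0-D3(BJ)/def2-TZVP//B3LYP-D3(BJ)/def2-SVP in the gas phase lies 17.3 kcal/mol over the calculated value.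

How far do the two breaking bonds stretch? The optimised structures place a C5-N1 distance of 1.49 Å at the reactant end of the path beside a C5-N1 distance of 1.81 Å at the transition state. The forecast of 2.15 Å for C5-N1 is 0.34 Å longer than the calculated value. The bond on C2 comes with an N9-C2 distance of 1.48 Å at the reactant end of the path and an N9-C2 distance of 1.81 Å at the transition state. The forecast of 2.05 Å for N9-C2 is 0.24 Å longer than the calculated value.

Do the two bonds part at different paces? The charges are IAO charges and the bond orders are of Wiberg's kind, in the IAO basis, at B3LYP-D3(BJ)/def2-SVP. The bond order of C5-N1 at the transition state, 0.55, and that of N9-C2, 0.57, are about the same. In the geometry, C5-N1 at the transition state, 1.81 Å, and N9-C2, 1.81 Å, are about the same. C5-N1 and N9-C2 are about equally far along at the transition state, with a synchronicity of 1.00 at the transition state. Along the path C5-N1 and N9-C2 change together, and the path has a single stage. The motion over the barrier is carried by a single imaginary frequency of 519i cm-1. C5-N1 makes up 44% of the stretching of the two breaking bonds in the imaginary mode, and N9-C2 makes up 56% of the stretching of the two breaking bonds in the imaginary mode.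

How far has the whole change come at the top of the climb? In the new ring the calculation has a bond order of 1.25 for C5-N3 at the transition state, a bond order of 1.28 for C2-N8 and a bond order of 1.54 for N8-N3. The departing nitrogens show a bond order of 2.35 for N1-N9. C5-N1 has covered 42% of the way to its product bond order, and N9-C2 has covered 41% of the way to its product bond order. On average the two breaking bonds stand at 42% of their change in bond order. The blind forecast that the transition state would be early does not hold: the transition state is central.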